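`Br[C:7]#[N+:5][O-:3].COC[C:1](C)=[CH2:9]`

Five atoms make up the ring in which the bonds of this case change: C7, N5 and O3 from one molecule, C1 and C9 from the other. The reaction as drawn is `Br[C:7]#[N+:5][O-:3].COC[C:1](C)=[CH2:9]>>COC[C@@:1]1(C)[C:7](Br)=[N:5][O:3][CH2:9]1`. As drawn, from left to right, this step is a 1,3-dipolar cycloaddition of a nitrile oxide to an alkene.

Read from the left, C7 carries the bromine and is joined to N5 by a triple bond; N5 bears the formal positive charge, and O3, bonded to N5, bears the formal negative one. In the second molecule C1 holds a methyl group and a methoxymethyl group, and a double bond joins it to the methylene end C9. Two bonds form, C7-C1 and O3-C9, and each ties one molecule to the other. The ring of the drawn product runs from C1 through C7, N5, O3 and C9 back to C1. In that product C1-C9 drops to a single bond, C7-N5 is drawn double, and the bromine stays on C7. C1 now has four carbon neighbours. The methyl group and the methoxymethyl group stand outside the ring, and the oxygen of the methoxymethyl group carries no label.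

For what comes next, what follows is electronic energy at B3LYP-D3(BJ)/def2-SVP in the gas phase, with each barrier counted from the complex of the two partners, wherever nothing else is named. Throughout, the bond orders are of Wiberg's kind, in the IAO basis. The open matters are how high the path climbs, where its transition state lies, and how far the two new bonds have come there.

Where does the transition state lie on this path? The transition state is reached at 32% of the stretch of the path in which the bonds change. At that place the distances to read are those of C7-C1 and O3-C9: at 32% of the stretch of the path in which the bonds change, the electronic energy at B3LYP-D3(BJ)/def2-SVP in the gas phase is 15.1 kcal/mol above the complex of the two partners, with C7-C1 at 2.31 Å (bond order 0.25), O3-C9 at 2.29 Å (0.23).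

How high is the barrier to this step? The calculation has a barrier of 15.1 kcal/mol in electronic energy above the complex of the two partners at B3LYP-D3(BJ)/def2-SVP in the gas phase. Beside it stands a barrier of 18.3 kcal/mol in electronic energy above the complex of the two partners at ωB97M-V/def2-TZVP//B3LYP-D3(BJ)/def2-SVP in the gas phase.

How far have the forming bonds come at the transition state? Early or late is judged here by the bond orders: on average the two forming bonds have come 26% of their way at the transition state (early under 40%, late over 60%), which makes it early; the place on the way, in per cent of the stretch, is a second measure. The path has a single stage.

Past the saddle point, C7-C1 and O3-C9 are again the bonds to read: at 75% of the stretch of the path in which the bonds change, the electronic energy at B3LYP-D3(BJ)/def2-SVP in the gas phase is 6.2 kcal/mol below the complex of the two partners, with C7-C1 at 1.83 Å (bond order 0.77), O3-C9 at 1.86 Å (0.70).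

Further on, the path goes on beyond the point at 75% of that stretch: the energy there is still 35.0 kcal/mol above the minimum at the product end of the path. The step comes with a reaction energy of -41.2 kcal/mol in electronic energy between the minima at the two ends of the path at B3LYP-D3(BJ)/def2-SVP in the gas phase. On the same geometries the more reliable ωB97M-V/def2-TZVP gives this step a reaction energy of -50.5 kcal/mol.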